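`COC(=O)c1ccc([C:2]2=[CH:9][C@@H:6]([SiH3:8])[CH:1]=[CH:5]2)cc1`

One bond has to be made and one has to be broken: Si8-C1 forms and Si8-C6 breaks. The step as drawn is `COC(=O)c1ccc([C:2]2=[CH:9][C@@H:6]([SiH3:8])[CH:1]=[CH:5]2)cc1>>COC(=O)c1ccc([C:2]2=[CH:5][C@H:1]([SiH3:8])[CH:6]=[CH:9]2)cc1`. The molecule is built on a cyclopentadiene ring of five carbon atoms, with a silyl group on one ring carbon and a benzene ring on another, and an ester group stands para on that benzene ring.

Now the labels. C2 holds the benzene ring on both sides of the arrow. C6 holds the silyl group on the left, along with one hydrogen, and it is the one ring carbon on that side with no double bond. C1, C5 and C9 each carry one hydrogen on both sides of the arrow, so no hydrogen has to move in this step. The silyl group keeps its three hydrogens, and silicon is the one atom that changes its neighbours. C6 and C1 are neighbours in the ring, so silicon has to cross to the adjacent carbon, and C1 then becomes the ring carbon with no double bond. Read apart from the labels, the two sides have the same connectivity, and they differ in the handedness at the carbon that bears silicon. The double bonds of the ring have to move as well. C6-C9 rises to a double bond and C5-C2 rises to a double bond. C1-C5 drops to a single bond and C2-C9 drops to a single bond. The step drawn here, read from left to right, is a [1,5]-sigmatropic shift of a silyl group around a cyclopentadiene ring.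

For the energies here, barriers are counted from the minimum at the reactant end of the path; unless something else is named they are given in electronic energy, in the gas phase, at B3LYP-D3(BJ)/def2-SVP. For the bonds, charges are IAO charges and bond orders are Wiberg bond orders in the IAO basis. The path has a single stage.

Take Si8 and look at C1 and C6 around it. 2% into the stretch of the path in which the bonds change, the electronic energy at B3LYP-D3(BJ)/def2-SVP in the gas phase stands at 2.5 kcal/mol above the minimum at the reactant end of the path; Si8-C1 is 2.57 Å long (bond order 0.07), Si8-C6 is 1.94 Å long (0.77).

Where does the transition state lie on this path? The transition state lies at 50% of the stretch of the path in which the bonds change. Judged by how far the bond changes have come, the transition state is central. What do Si8-C1 and Si8-C6 look like at that point? 50% into the stretch of the path in which the bonds change, the electronic energy at B3LYP-D3(BJ)/def2-SVP in the gas phase stands at 14.2 kcal/mol above the minimum at the reactant end of the path; Si8-C1 is 2.16 Å long (bond order 0.43), Si8-C6 is 2.16 Å long (0.42). How high does the climb go? The calculation gives a barrier in electronic energy above the minimum at the reactant end of the path at B3LYP-D3(BJ)/def2-SVP in the gas phase that comes to 14.2 kcal/mol. Beside it stands a barrier in electronic energy above the minimum at the reactant end of the path at ωB97M-V/def2-TZVP//B3LYP-D3(BJ)/def2-SVP in the gas phase that comes to 12.6 kcal/mol.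

Turn again to Si8, C1 and C6 beyond the transition state. 99% into the stretch of the path in which the bonds change, the electronic energy at B3LYP-D3(BJ)/def2-SVP in the gas phase stands at 2.3 kcal/mol above the minimum at the reactant end of the path; Si8-C1 is 1.94 Å long (bond order 0.77), Si8-C6 is 2.58 Å long (0.07). The point at 99% of that stretch is not the path's end: its energy stands 2.4 kcal/mol above the minimum at the product end of the path. The calculation closes with a -0.1 kcal/mol reaction energy in electronic energy between the minima at the two ends of the path at B3LYP-D3(BJ)/def2-SVP in the gas phase.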